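`C[C:3]1=[CH:8][CH:9]=[CH:7][C@@H:1]1[SiH3:4]>>C[C:3]1([SiH3:4])[CH:8]=[CH:9][CH:7]=[CH:1]1` and `F[C:3]1=[CH:8][CH:9]=[CH:7][C@H:1]1[SiH3:4]>>F[C:3]1([SiH3:4])[CH:8]=[CH:9][CH:7]=[CH:1]1`

One class holds both reactions shown: taken from left to right as drawn, either one is a [1,5]-sigmatropic shift of a silyl group around a cyclopentadiene ring.

The methyl member and the fluoro member share a ring of five carbons, C1, C3, C8, C9 and C7, and a silyl group with its silicon labelled Si4. On the left-hand side of each reaction, Si4 stands on C1, the one ring carbon with no double bond, and the ring double bonds are C3-C8 and C9-C7. On the right-hand side, Si4 stands on C3, now the ring carbon with no double bond. The new bond is Si4-C3, and Si4-C1 is lost. C1-C7 rises to a double bond, and so does C8-C9. C3-C8 drops to a single bond, and so does C9-C7. The one group that is changed is on C3: a methyl group in the methyl member, a fluorine atom in the fluoro member. On both sides it sits on C3, an atom whose bonds change; on the left-hand side that places it next to C1, and on the right-hand side it shares C3 with Si4.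

Only the kind of energy changes; level and medium stay B3LYP-D3(BJ)/def2-SVP and the gas phase; lower means further towards the negative; at 1.0 kcal/mol or less apart, two reaction energies are too close to call; reactants and products keep the structures optimised at B3LYP-D3(BJ)/def2-SVP, where their harmonic frequencies are computed as well; right-hand side less left-hand side, taken between the reactant and the product, each at its lowest located minimum: that is either member's reaction energy; the conditions behind a free energy are an ideal gas at 1 atm for each molecule, and 298.15 K.

In electronic energy the reaction energy of the methyl member is 3.7 kcal/mol and that of the fluoro member 9.3 kcal/mol, so that the methyl member lies 5.6 kcal/mol lower.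

The reaction energies in free energy are 4.4 kcal/mol (the methyl member) and 9.3 kcal/mol (the fluoro member): a difference of 4.9 kcal/mol, and the methyl member lies lower.

Subtracting the methyl member's reaction energy from the fluoro member's gives the energy of a formal exchange: the fluoro member's reaction forwards, the methyl member's backwards.

The methyl member's reaction energy shifts by +0.7 kcal/mol between electronic energy and free energy; the fluoro member's shifts by 0.0 kcal/mol; the difference reads +5.6 kcal/mol in electronic energy and +4.9 kcal/mol in free energy and so changes by 0.7 kcal/mol.

Within the class (127 counted pairs from 106 reactions), the median sizes are 0.3 kcal/mol for the shift of a reaction energy and 0.4 kcal/mol for the change of a difference; in eight pairs out of ten the change stays at 0.7 kcal/mol or less; a lower member is named in electronic energy in 108 pairs; in free energy that member stays lower in 98, gives way in none, and the call is too close in 10; this pair was itself counted.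

For one more pair from the class, the difference in electronic energy is kept as the estimate in free energy, with 0.7 kcal/mol either way covering eight cases out of ten; in 98 of the 108 ranked pairs the lower member stays the same; here the difference is no steadier than a single reaction energy, whose median shift is 0.3 kcal/mol against 0.4 kcal/mol; whether the harmonic treatment is right in itself, these counts do not say.

This pair: a change of 0.7 kcal/mol in the difference, within the 0.7 kcal/mol that covers eight pairs in ten; and the methyl member keeps the lower reaction energy from electronic energy to free energy.

How often such an estimate holds was counted on some computed cases of the class; for further cases it may hold less often.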